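In `CO[C:3](=[CH2:6])[CH2:4][O:5][C:8](SC)=[S:2]>>CO[C:3]([CH2:6][S:2][C:8](SC)=[O:5])=[CH2:4]`, the bond to be made is S2-C6 and the bond to be broken is O5-C4.

As drawn, from left to right, this step is a [3,3] rearrangement of an O-allylic thiono compound to the S-allylic thiolo compound, drawn as one step.

What is the molecule on the left? It is an open chain without formal charges. The oxygen O5 bridges the methylene carbon C4 and C8, the carbon of a thiocarbonyl group in which S2 is the doubly bonded sulfur. A methylthio group sits on C8. At the other end of the chain, C3 bears a methoxy group and a double bond to the terminal methylene carbon C6.

What is the molecule on the right? It is an open chain as well, an isomer of the reactant, and it too has no formal charges. The sulfur S2 now bridges C8 and the saturated carbon C6, and O5 is the carbonyl oxygen on C8. C4 is now the terminal methylene carbon.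

Which drawn bond orders change besides? At the carbon C8, S2-C8 drops to a single bond and C8-O5 rises to a double bond. In the alkene unit, C3-C6 drops to a single bond and C4-C3 rises to a double bond.

In this class one molecule becomes another; a reaction energy here is the product side's energy less the reactant side's, taken between the reactant and the product, each at its lowest located minimum; the geometries, the harmonic frequencies and the energies all come from one level, B3LYP-D3(BJ)/def2-SVP in the gas phase. A correction of -0.9 kcal/mol leads from this step's reaction energy of -14.6 kcal/mol in electronic energy to -15.5 kcal/mol with zero-point energy. The correction is a change in zero-point energy, the energy that every vibration keeps even at absolute zero: no molecule is gained or lost here, so the correction reflects stiffer or softer vibrations, not more or fewer of them. Whatever the class, over 14,077 computed steps in which one molecule becomes another, the largest with 26 non-hydrogen atoms, the median correction is 0.0 kcal/mol, four in five from -0.9 kcal/mol to +1.8 kcal/mol; for any such step of a class not counted here the electronic reaction energy stands as the estimate; margin 1.8 kcal/mol. -0.8 kcal/mol is the median correction of 344 counted steps of this one class; four in five of them lie from -1.0 kcal/mol to -0.7 kcal/mol; this step's own correction lies inside that range. Knowing the class sharpens the estimate: take 0.8 kcal/mol off the electronic reaction energy of a further step to reach the one with zero-point energy, margin 0.2 kcal/mol (how far that range reaches from its median); such a margin covers the correction alone and says nothing of how accurate either reaction energy is. Worked on this step, the rule by the count of molecules keeps -14.6 kcal/mol; computed: -15.5 kcal/mol; 0.9 kcal/mol apart, inside the count's margin of 1.8 kcal/mol. With the class known, -14.6 kcal/mol less 0.8 kcal/mol comes to -15.4 kcal/mol, which leaves 0.1 kcal/mol to the computed -15.5 kcal/mol, inside the class's margin of 0.2 kcal/mol; of the two the class's rule lands nearer.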